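`C[C:3]1=[C:4](c2ccncc2)[CH2:8]C[CH2:1]1`

A methyl group sits on C3 and a pyridine ring, joined through the carbon opposite its nitrogen, sits on C4 in the reaction `C[C:3]1=[C:4](c2ccncc2)[CH2:8]C[CH2:1]1>>C[C:3]1=[CH:1]C[CH:8]=[C:4]1c1ccncc1.[H][H]`. As drawn, from left to right, this step is a loss of dihydrogen from a five-membered ring (a 1,4-elimination across the ring). The reactant is a cyclopentene with its ring double bond between C3 and C4. C1 is a methylene carbon bonded to C3, and C8 is a methylene carbon bonded to C4; a further methylene carbon, unlabelled, joins C1 to C8. Each of the two reacting carbons bears two hydrogens and no other substituent, with H1 on C1 and H8 on C8 as the two that leave. The C1-H1 bond breaks, H8-C8 breaks, and H8-H1 forms, which gives the dihydrogen molecule `[H][H]`. In the ring, C4-C3 drops to a single bond, C8-C4 rises to a double bond and C3-C1 rises to a double bond. The ring product `C[C:3]1=[CH:1]C[CH:8]=[C:4]1c1ccncc1` is a cyclopentadiene in which C1 and C8 each bear one hydrogen. Counted from the reactant at its lowest located minimum: electronic energies, gas phase, geometries from B3LYP-D3(BJ)/def2-SVP throughout. From M06-2X/def2-TZVP to ωB97M-V/def2-TZVP this step's barrier goes from 67.0 kcal/mol to 65.7 kcal/mol: by -1.3 kcal/mol. Computed alike, 266 steps of its class show a median move of -1.1 kcal/mol; eight of ten of those steps lie between -1.7 kcal/mol and -0.9 kcal/mol: this step lies inside that span. The barrier at ωB97M-V/def2-TZVP of a next step computed alike is estimated by its barrier at M06-2X/def2-TZVP with the class's median added, give or take 0.6 kcal/mol: eight of ten or more of the counted steps lay inside. Before anything is added, this step's two barriers stand 1.3 kcal/mol apart; counting the median in, the sum is 65.9 kcal/mol, the distance 0.2 kcal/mol: within the allowance. The 266 steps counted include this step.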